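Start with the drawing, and look at what sits on the reacting atoms: `C[N:6]=[N+:8]=[N-:1].Clc1ccc([C:4]#[CH:9])cc1>>C[n:6]1[n:8][n:1][cH:9][c:4]1-c1ccc(Cl)cc1`. A methyl group stands on N6, at one end of the three-nitrogen chain. N1 at the other end bears no group, and neither does N8 in the middle. On the alkyne, C4 bears the chlorophenyl ring and C9 bears a hydrogen. As drawn, from left to right, this step is a 1,3-dipolar cycloaddition of an azide to an alkyne. Partner A is `C[N:6]=[N+:8]=[N-:1]`, which bears N1, N6 and N8, and partner B is `[CH:9]#[C:4]c1ccc(Cl)cc1`, which bears C4 and C9.

Which bonds have to form? Two bonds form: N6-C4 and N1-C9. The product is a ring of five atoms, with the methyl group and the chlorophenyl ring on neighbouring ring atoms.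

Now, before any number, what would you predict from these structures alone? The forecaster reasoned that neither partner carried a strong donor or acceptor group. Such a poorly matched pair should face a real climb above the complex of the two partners, and the forecaster guessed a figure for it. The forecaster reasoned that N6-C4 should lag since it joins the substituted nitrogen to the substituted carbon. The forecaster mistook N1 for the nucleophilic end of the dipole, which in an azide is the substituted nitrogen, here N6, and thought that C9 was the more electrophilic carbon. The forecaster concluded that N1-C9 should be further along than N6-C4 at the transition state. It guessed a length for each forming bond, with N1-C9 the shorter of the two.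

So go to the transition state. How long are the forming bonds there? The optimised structure has lengths of 2.24 Å for N6-C4 and 2.12 Å for N1-C9 at the transition state. The forecast of 2.32 Å for N6-C4 turned out 0.08 Å too long, which counts as a hit. The forecast of 2.15 Å for N1-C9 turned out 0.03 Å too long, which counts as a hit. And what do these bonds have to reach? The ring at the end of the path has an N6-C4 distance of 1.37 Å at the product end of the path and an N1-C9 distance of 1.36 Å.

Lengths are one measure, so take a second one. Bond orders are Wiberg bond orders in the IAO basis and charges are IAO charges, at B3LYP-D3(BJ)/def2-SVP. How far has each new bond come? The calculation has a bond order of 0.25 for N6-C4 at the transition state and a bond order of 0.33 for N1-C9. Among the bonds already drawn, you find a bond order of 1.47 for N6-N8, a bond order of 2.10 for N8-N1 and a bond order of 2.49 for C4-C9. N6-C4 has made 20% of its change in bond order, and N1-C9 has made 24% of its change in bond order. The blind forecast that N1-C9 would be further along than N6-C4 at the transition state does not hold: at the transition state, N1-C9 and N6-C4 are about equally far along. The two forming bonds have made 22% of their change in bond order on average at the transition state, and the transition state is early. How many stages do you have to think about? The path runs in one stage, with a single imaginary frequency of 436i cm-1 at the saddle point.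

Only now turn to energies. The setting, unless another is named: electronic energy, ωB97M-V/def2-TZVP//B3LYP-D3(BJ)/def2-SVP, the gas phase, with a barrier measured from the complex of the two partners. How high is the climb? The calculation gives a barrier of 23.5 kcal/mol above the complex of the two partners, in electronic energy at ωB97M-V/def2-TZVP//B3LYP-D3(BJ)/def2-SVP in the gas phase. The blind forecast of 26.0 kcal/mol for the barrier in electronic energy above the complex of the two partners at ωB97M-V/def2-TZVP//B3LYP-D3(BJ)/def2-SVP in the gas phase turned out 2.5 kcal/mol too high.

What does it cost to bend each partner into shape? The electronic distortion energy of partner A at B3LYP-D3(BJ)/def2-SVP in the gas phase, 18.5 kcal/mol, is larger than that of partner B, 8.5 kcal/mol. And the interaction between the two bent partners? The 18.5 kcal/mol of electronic energy to distort partner A, the 8.5 kcal/mol of electronic energy to distort partner B and the electronic interaction energy of -13.6 kcal/mol between them add up to the barrier of 13.4 kcal/mol in electronic energy above the separated molecules at B3LYP-D3(BJ)/def2-SVP in the gas phase.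

Where does the step end? The path closes with a reaction energy that comes to -69.7 kcal/mol between the minima at the two ends of the path, in electronic energy at ωB97M-V/def2-TZVP//B3LYP-D3(BJ)/def2-SVP in the gas phase.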